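`C=C[C:6]#[N+:3][O-:1].C=CCN1C(=O)[CH:7]=[CH:5]C1=O`

Bonds to make: C6-C7 forms and O1-C5 forms. In the same step, C7-C5 drops to a single bond and C6-N3 drops from a triple to a double bond. No drawn bond breaks outright. The whole change is `C=C[C:6]#[N+:3][O-:1].C=CCN1C(=O)[CH:7]=[CH:5]C1=O>>C=CCN1C(=O)[C@H:7]2[C:6](C=C)=[N:3][O:1][C@H:5]2C1=O`.

The first molecule is `C=C[C:6]#[N+:3][O-:1]`. Its reacting end is a chain of three atoms: C6 triple-bonded to N3, and N3 singly bonded to O1. N3 carries a formal positive charge and O1 a formal negative charge. C6 has one substituent, a vinyl group.

The second molecule is `C=CCN1C(=O)[CH:7]=[CH:5]C1=O`, a maleimide with an allyl group on its nitrogen. Its ring has five atoms: the nitrogen, two carbonyl carbons and two alkene carbons. C7 and C5 are those alkene carbons. Each holds one hydrogen and each is bonded to one carbonyl carbon, so a carbonyl group stands next to both reacting carbons. The ring nitrogen is bonded to the two carbonyl carbons and to neither C7 nor C5.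

The product is `C=CCN1C(=O)[C@H:7]2[C:6](C=C)=[N:3][O:1][C@H:5]2C1=O`, two five-membered rings sharing one edge. C7 and C5 are the shared atoms. The new ring runs C7, C6, N3, O1, C5 and back to C7, with O1 now between N3 and C5. N3 and O1 carry no formal charge in it. The imide ring stays in place: C7 and C5 keep their hydrogens and their carbonyl neighbours, and both are drawn as stereocentres. The vinyl group stays on C6, whose double bond to nitrogen now lies inside the new ring. The allyl group stays on the imide nitrogen. The alkene of the allyl group and the alkene of the vinyl group are untouched.

For this reaction's class there is a card, counted over 54 reactions that we computed ourselves; as drawn, each is a 1,3-dipolar cycloaddition of a nitrile oxide to an alkene, and each has a path that joins its two ends; all of them pair a nitrile oxide with a doubly activated cyclic alkene. The level is ωB97M-V/def2-TZVP//B3LYP-D3(BJ)/def2-SVP in the gas phase, the energies are electronic, and a barrier counts from the separated molecules. Eight of ten barriers of the card lie between 5.1 kcal/mol and 12.6 kcal/mol; the median is 7.4 kcal/mol. As an estimate for a member left out, the median of the others has a mean absolute error of 2.3 kcal/mol; for 56% of the members it lies within two kcal/mol. Made without this reaction, the estimate is 7.5 kcal/mol. Its calculated barrier is 7.2 kcal/mol. That lies inside the span of the card's middle eight tenths. At 0.3 kcal/mol too high, the estimate's miss is smaller than the card's mean error of 2.3 kcal/mol. At the saddle point, C6-C7 measures 2.11 Å to 2.24 Å in eight of ten of the card's reactions, 2.16 Å by the card's estimate and 2.19 Å in the calculation; O1-C5 measures 2.20 Å to 2.38 Å in eight of ten of the card's reactions, 2.29 Å by the card's estimate and 2.27 Å in the calculation. The saddle point is early, judged by how far the bond changes have come.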